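The forecaster reasoned that the boron group on the one saturated ring carbon would be the centre of events. The reaction as drawn is `c1ccc(O[C:7]2=[CH:4][C@H:9]([B:5]3OCCO3)[CH:8]=[CH:2]2)cc1>>c1ccc(O[C:7]2=[CH:2][C@@H:8]([B:5]3OCCO3)[CH:9]=[CH:4]2)cc1`. As drawn, from left to right, this step is a [1,5]-sigmatropic shift of a boryl group around a cyclopentadiene ring. The two sides of this step are mirror images of one molecule, which a drawing without stereo marks does not show: the step is degenerate.

In the structure on the left, B5 sits on C9, the ring carbon that carries a hydrogen and has no ring double bond. C9 is flanked by C4 and C8, the ring double bonds are C7-C4 and C8-C2, and the phenoxy group stands on C7. B5 also belongs to a second five-membered ring, closed by two oxygens and two methylene carbons. In the structure on the right, B5 sits on C8, and the ring double bonds are C9-C4 and C2-C7. Across the step, B5-C8 forms and B5-C9 breaks, while C9-C4 and C2-C7 rise to double bonds and C7-C4 and C8-C2 drop to single bonds.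

The forecaster pictured the boron sliding across the C9-C8 edge of the ring. Boron should then bridge C8 and C9 through a three-centre interaction, and the ring should carry delocalised electrons. The forecaster reasoned that the two ends would differ only through the phenoxy group, so the transition state should be essentially symmetric. The forecaster concluded that the transition state would be central between reactant and product. The breaking bond to C9 and the forming bond to C8 should be nearly equal, and both should be stretched. For the barrier, the forecaster reasoned from the empty p orbital on boron. That orbital should make the migration easier than a corresponding hydrogen shift. The forecaster argued that the lone pairs of the two oxygens would partly fill the orbital, and that this would weaken the acceptor and raise the barrier. The forecaster judged that the phenoxy group on C7 would change the barrier only slightly.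

The bond that breaks is the place to begin, and the optimised reactant has B5-C9 measuring 1.58 Å at the reactant end of the path. The transition state shows B5-C9 measuring 1.77 Å at the transition state. The forecast of 2.05 Å for B5-C9 was 0.28 Å too long. For the bond that forms, the path ends with B5-C8 measuring 1.59 Å at the product end of the path, and the transition state shows B5-C8 measuring 1.76 Å at the transition state. The forecast of 2.05 Å for B5-C8 was 0.29 Å too long.

Distances alone leave open how the bonding is shared out. Charges are IAO charges and bond orders are Wiberg bond orders in the IAO basis, at B3LYP-D3(BJ)/def2-SVP. The two bonds to boron appear as B5-C8 with a bond order of 0.52 at the transition state and B5-C9 with a bond order of 0.51. In the ring appear C9-C4 with a bond order of 1.30 and C2-C7 with a bond order of 1.41. Beside these stand C8-C2 with a bond order of 1.28 and C7-C4 with a bond order of 1.39. Turning these orders into progress along the change, B5-C8 stands at 56% of its change in bond order, and B5-C9 stands at 46% of its change in bond order. On average the two forming and breaking bonds stand at 51% of their change in bond order. The blind forecast that the transition state would be central holds: the transition state is central. For the two distances to boron, B5-C8 at the transition state, 1.76 Å, and B5-C9, 1.77 Å, are about the same.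

The motion across the barrier comes next, and the transition state has a single imaginary frequency of 405i cm-1. B5-C8 makes up 49% of the stretching of the two forming and breaking bonds in the imaginary mode, and B5-C9 makes up 51% of the stretching of the two forming and breaking bonds in the imaginary mode. Along the path the bonds change in one stage.

The charges follow the same atoms. On the migrating atom the path shows B5 with a charge of 0.50 e at the reactant end of the path and B5 with a charge of 0.50 e at the transition state. The carbon that gives up the boron has C9 with a charge of -0.25 e at the reactant end of the path and C9 with a charge of -0.20 e at the transition state. The carbon that receives it has C8 with a charge of -0.13 e at the reactant end of the path and C8 with a charge of -0.20 e at the transition state.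

The energy of the step remains. Here the level is M06-2X/def2-TZVP//B3LYP-D3(BJ)/def2-SVP in the gas phase, energies are told in electronic energy and a barrier is measured from the reactant at its lowest located minimum, save where something else is named. Across the whole step the calculation gives a reaction energy of 0.0 kcal/mol at M06-2X/def2-TZVP//B3LYP-D3(BJ)/def2-SVP in the gas phase, in electronic energy, between the reactant and the product, each at its lowest located minimum. The climb to the transition state comes out as a 12.9 kcal/mol barrier at M06-2X/def2-TZVP//B3LYP-D3(BJ)/def2-SVP in the gas phase, in electronic energy, above the reactant at its lowest located minimum. The blind forecast of 24.0 kcal/mol for the barrier in electronic energy above the reactant at its lowest located minimum at M06-2X/def2-TZVP//B3LYP-D3(BJ)/def2-SVP in the gas phase was 11.1 kcal/mol too high.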